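Student: How high is the barrier when a methyl group has to cross a ring of four atoms, and what does the saddle point look like?

To the forecaster, the structures first suggested a group transfer with nothing to assist it. Let me set out what is drawn, and then go through that reasoning patiently. The two molecules are `C[NH:2][CH3:8]` and `C/[CH:5]=[N:4]/C`, and they end as `C[NH:2][C@@H:5](C)[N:4](C)[CH3:8]`. As drawn, C5-N2 forms, N4-C8 forms, and C8-N2 breaks. The double bond C5-N4 drops to a single bond. The reacting atoms N2, C5, N4 and C8 close a ring of four atoms at the transition state. For the names used below, partner A is `C/[CH:5]=[N:4]/C`, which bears N4 and C5, and partner B is `C[NH:2][CH3:8]`, which bears N2 and C8.

The forecaster reasoned that a methyl carbon handed from one nitrogen to another should want its two partial bonds roughly in line. It reasoned that a ring of four could offer no such alignment, so the methyl group would have to sit at a badly bent angle. It also thought that a neutral amine attacking a neutral imine carbon would get no help from any charge, acid or base. The forecaster concluded that the barrier should lie beyond anything that heat can reach. On geometry, the forecaster pictured the methyl carbon roughly midway between the two nitrogens, with both partial bonds expected to be stretched. It expected the breaking bond to be slightly the shorter of the two, because the new carbon-nitrogen bond on the amine side should pull that side inward. Since bond making and bond breaking were thought to be in balance, and the product was thought to lie close in energy to the reactants, the transition state should be central.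

Now to the computed saddle point, beginning with its geometry. The methyl carbon is the atom that travels, and its old bond comes up first. In the optimised structures, the bond starts as C8-N2 at 1.45 Å at the reactant end of the path, and the saddle point has C8-N2 at 1.99 Å at the transition state. The forecast of 2.05 Å for C8-N2 was 0.06 Å too long, which counts as a hit. The other side of the methyl carbon faces the imine nitrogen. There the calculation finds N4-C8 at 2.26 Å, against N4-C8 at 1.45 Å at the product end of the path. On this distance, the blind forecast of 2.12 Å for N4-C8 at the transition state was 0.14 Å too short, which counts as a hit. The remaining new bond joins the amine nitrogen to the imine carbon, and the saddle point shows C5-N2 at 1.48 Å. The motion across the top is marked by a single imaginary frequency of 525i cm-1, and of the stretching of the three forming and breaking bonds in the imaginary mode, C8-N2 makes up 73%.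

How far has each bond come? One convention is needed before the answer: the charges are IAO charges and the bond orders are of Wiberg's kind, in the IAO basis, at B3LYP-D3(BJ)/def2-SVP. For the bond to the imine carbon, C5-N2 has made 92% of its change in bond order at the transition state. For the two bonds at the methyl carbon, C8-N2 has made 54% of its change in bond order, and N4-C8 has made 41% of its change in bond order. Over the whole set, on average the three forming and breaking bonds stand at 63% of their change in bond order. As to where on the path the saddle point lies, the blind forecast that the transition state would be central does not hold: the transition state is late.

What does it cost to get there? The convention for energies comes here: barriers are counted from the separated molecules; unless something else is named they are given in electronic energy, in the gas phase, at M06-2X/def2-TZVP//B3LYP-D3(BJ)/def2-SVP. Each molecule has to be bent out of its resting shape, and the calculation prices that separately. For the imine it takes 58.6 kcal/mol of electronic energy to distort partner A into its transition-state shape at B3LYP-D3(BJ)/def2-SVP in the gas phase. For the amine it takes 55.0 kcal/mol of electronic energy to distort partner B into its transition-state shape at B3LYP-D3(BJ)/def2-SVP in the gas phase. Set against these stands an electronic interaction energy of -45.1 kcal/mol between the two distorted partners at the transition state at B3LYP-D3(BJ)/def2-SVP in the gas phase. With the geometry method alone, the climb comes out as a 68.4 kcal/mol barrier in electronic energy above the separated molecules at B3LYP-D3(BJ)/def2-SVP in the gas phase. The energy refined on that geometry yields a 75.1 kcal/mol barrier in electronic energy above the separated molecules at M06-2X/def2-TZVP//B3LYP-D3(BJ)/def2-SVP in the gas phase. The blind forecast of 52.0 kcal/mol for the barrier in electronic energy above the separated molecules at M06-2X/def2-TZVP//B3LYP-D3(BJ)/def2-SVP in the gas phase was 23.1 kcal/mol too low.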